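`C/[N:6]=[N+:2](\C)[N-:9]C(=O)CC#N.[CH:5]#[CH:4]`

Two bonds have to be made, N6-C5 and N9-C4, and the step as drawn is `C/[N:6]=[N+:2](\C)[N-:9]C(=O)CC#N.[CH:5]#[CH:4]>>C[N:6]1[N:2](C)[N:9](C(=O)CC#N)[CH:4]=[CH:5]1`. The step drawn here, read from left to right, is a 1,3-dipolar cycloaddition of an azimine to an alkyne. The azimine `C/[N:6]=[N+:2](\C)[N-:9]C(=O)CC#N` is an open chain of three nitrogen atoms, N6, N2 and N9. N6 carries a methyl group and is doubly bonded to N2. N2, the middle atom, carries a second methyl group and the formal positive charge. N9, at the other end of the chain, carries the formal negative charge and a cyanoacetyl group, attached through its carbonyl carbon; a methylene carbon links that carbonyl carbon to the cyano group. The alkyne `[CH:5]#[CH:4]` is acetylene: C5 and C4 are joined by a triple bond, and each bears one hydrogen. The product `C[N:6]1[CH:5]=[CH:4][N:9](C(=O)CC#N)[N:2]1C` is a five-membered ring of three nitrogen atoms and two carbon atoms, with no formal charges. No bond is lost outright on the way to this ring. N6-N2 drops to a single bond, and C5-C4, triple in the alkyne, is the one double bond of the ring. One set of geometries, optimised at B3LYP-D3(BJ)/def2-SVP, serves both levels; reaction energies are differences between the separate, relaxed molecules of the two sides; the energies are electronic, in the gas phase. The reaction energy of this step is -60.1 kcal/mol at M06-2X/def2-TZVP, -61.7 kcal/mol at ωB97M-V/def2-TZVP: the reaction energy shifts by -1.6 kcal/mol. For this class (413 counted steps), the median shift is -2.8 kcal/mol and eight of ten fall between -3.7 kcal/mol and -1.8 kcal/mol; this step is among those counted and lies over that span. Given a further step of the class, its reaction energy at M06-2X/def2-TZVP less 2.8 kcal/mol stands for the one at ωB97M-V/def2-TZVP, allowing 1.0 kcal/mol, as far as that span reaches from the median; what the margin covers is the shift's spread among the counted steps, not the error of either level. Applied to this step, the rule turns -60.1 kcal/mol into -62.9 kcal/mol (less 2.8 kcal/mol); at ωB97M-V/def2-TZVP the calculation gives -61.7 kcal/mol, 1.2 kcal/mol away, outside the margin.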